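`Fc1c(F)c(F)c(/[CH:2]=[S+:3]/[O-:9])c(F)c1F.CS[CH:1]=[CH2:8]>>CS[C@H:1]1[C@H:2](c2c(F)c(F)c(F)c(F)c2F)[S:3][O:9][CH2:8]1`

`Fc1cc(F)cc(/[CH:2]=[S+:3]/[O-:9])c1.CS[CH:1]=[CH2:8]>>CS[C@@H:1]1[C@@H:2](c2cc(F)cc(F)c2)[S:3][O:9][CH2:8]1`

Read from left to right, both reactions drawn here are of one class: each is a 1,3-dipolar cycloaddition of a sulfine (a thiocarbonyl oxide) to an alkene.

The pentafluorophenyl member and the 3,5-difluorophenyl member differ in one group: the aryl group on C2. In the pentafluorophenyl member, this benzene ring carries five fluorine atoms, one on each ring carbon that is open to substitution. In the 3,5-difluorophenyl member, it carries two fluorine atoms, on the two meta carbons, with hydrogen on the ortho and para carbons. Each sulfine is built on a chain of three atoms, C2, S3 and O9. C2 bears one hydrogen and the aryl group and is doubly bonded to S3. S3 is drawn with a formal positive charge and is bonded to O9, which is drawn with a formal negative charge. The partner in both reactions is an alkene with a methylthio group on C1; C1 is doubly bonded to C8, a methylene end. In both reactions, two bonds form: C2-C1 and O9-C8. C2-S3 drops to a single bond, and C1-C8 drops to a single bond. The changed group sits directly on C2, an atom that gains a bond. Each product is a saturated five-membered ring. Its atoms run C1, C2, S3, O9 and C8, with C8 closing onto C1; the methylthio group stands on C1 and the aryl group on C2.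

The kind of energy and the level stay the same throughout: electronic energy, at B3LYP-D3(BJ)/def2-SVP; no structure is optimised anew in the solvent model: the geometries are the gas-phase ones; the zero of both barriers is the separated molecules; two barriers that lie 1.0 kcal/mol or less apart count as too close to call. The members are compared by their exo transition states, and the endo ones are left out.

In the gas phase the calculation gives 11.0 kcal/mol for the pentafluorophenyl member and 9.0 kcal/mol for the 3,5-difluorophenyl member: the two lie 2.0 kcal/mol apart, and the 3,5-difluorophenyl member has the lower barrier.

The pentafluorophenyl member's barrier stands at 13.3 kcal/mol and the 3,5-difluorophenyl member's at 12.3 kcal/mol in a conductor-like polarizable continuum model of acetonitrile, a gap of 1.0 kcal/mol: too close to call.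

From the gas phase to the conductor-like model of acetonitrile the pentafluorophenyl member's barrier moves by +2.3 kcal/mol and the 3,5-difluorophenyl member's by +3.3 kcal/mol; the gap, the 3,5-difluorophenyl member's barrier less the pentafluorophenyl member's, goes from -2.0 kcal/mol to -1.0 kcal/mol: a move of 1.0 kcal/mol.

Among 436 counted pairs that 356 reactions of the class form, 2.2 kcal/mol is the median size of a barrier's move and 0.7 kcal/mol that of a gap's; eight of ten gaps move by 1.1 kcal/mol or less; 297 of the pairs have a gap that is called in the gas phase: in the conductor-like model of acetonitrile the order is kept in 252 of these, turned round in none and too close to call in 45; the count takes in this pair too.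

When a further pair of the class is taken up, what the gap is in the gas phase serves as the estimate in the conductor-like model of acetonitrile, and eight of ten stay within 1.1 kcal/mol of that; against a gap's 0.7 kcal/mol, a barrier's own median move is 2.2 kcal/mol: twice as much or more; how true the continuum model is lies outside these numbers.

Worked on this pair: a move of 1.0 kcal/mol, within the allowance of 1.1 kcal/mol; and the order that is called in the gas phase cannot be called in the conductor-like model of acetonitrile.

How often such an estimate holds was counted on some computed cases of the class; for further cases it may hold less often.

A basis as small as def2-SVP describes oxidised sulfur poorly. Outside that comparison, on the same geometries, the more reliable ωB97M-V/def2-TZVP gives gas-phase barriers of 22.6 kcal/mol for the pentafluorophenyl member and 21.3 kcal/mol for the 3,5-difluorophenyl member.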